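I look at the drawing: `Clc1ccc([C:3]#[N+:6][S-:7])cc1.C[C:2]#[CH:9]>>C[c:2]1[c:3](-c2ccc(Cl)cc2)[n:6][s:7][cH:9]1`. C3 carries the chlorophenyl ring and is triply bonded to N6. N6 holds the positive charge and bears S7, which holds the negative charge. On the other partner, C2 carries the methyl group and C9 carries a hydrogen. C2 and C9 are joined by a triple bond. In the drawn product, C3-C2 is a new bond and S7-C9 is a new bond. The product holds a five-membered ring with nitrogen and sulfur side by side.

As drawn, from left to right, this step is a 1,3-dipolar cycloaddition of a nitrile sulfide to an alkyne.

How high is the climb? The forecaster reasoned that the alkyne was unactivated. It expected the distortion of the dipole to cost something. The forecaster thought that the chlorophenyl group would lower the energy of the dipole and raise the barrier. How far down does the step go? The forecaster reasoned that a triple bond and a high-energy dipole with a weak nitrogen-sulfur bond would be traded for two new sigma bonds in an aromatic ring. It expected a strongly downhill step from that trade.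

Before I quote an energy, I fix the terms: barriers are counted from the separated molecules; unless something else is named they are given in electronic energy, in the gas phase, at ωB97M-V/def2-TZVP//B3LYP-D3(BJ)/def2-SVP. For the saddle point the calculation gives a barrier of 13.3 kcal/mol in electronic energy above the separated molecules at ωB97M-V/def2-TZVP//B3LYP-D3(BJ)/def2-SVP in the gas phase. The blind forecast of 16.0 kcal/mol for the barrier in electronic energy above the separated molecules at ωB97M-V/def2-TZVP//B3LYP-D3(BJ)/def2-SVP in the gas phase was 2.7 kcal/mol too high.

Now the starting point of the count. The climb comes out as a barrier of 18.6 kcal/mol in electronic energy above the complex of the two partners at ωB97M-V/def2-TZVP//B3LYP-D3(BJ)/def2-SVP in the gas phase. I set the two zeros side by side, and counted from the complex of the two partners the barrier in electronic energy at B3LYP-D3(BJ)/def2-SVP in the gas phase is 6.4 kcal/mol higher than counted from the separated molecules. Keep basis-set superposition in mind: with a double-zeta basis, partners that sit close use each other's basis functions, so the complex and the saddle point both come out a few kcal/mol too low relative to the separated molecules.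

Next I change the method and nothing else. Keeping the structures of the saddle point and of the minima on both sides as B3LYP-D3(BJ)/def2-SVP gave them, the barrier in electronic energy above the separated molecules in the gas phase is 9.9 kcal/mol at B3LYP-D3(BJ)/def2-SVP, 17.6 kcal/mol at B3LYP/6-31G(d), 9.6 kcal/mol at B3LYP-D3(BJ)/6-31G(d), 9.2 kcal/mol at PBE0-D3(BJ)/def2-SVP and 13.3 kcal/mol at ωB97M-V/def2-TZVP. I take the shifts one at a time. In electronic energy in the gas phase, the change from B3LYP-D3(BJ)/def2-SVP to B3LYP/6-31G(d)//B3LYP-D3(BJ)/def2-SVP raises the barrier, counted from the separated molecules, by 7.7 kcal/mol. Now the second: in electronic energy in the gas phase, the change from B3LYP-D3(BJ)/def2-SVP to B3LYP-D3(BJ)/6-31G(d)//B3LYP-D3(BJ)/def2-SVP moves the barrier, counted from the separated molecules, by 0.3 kcal/mol, which counts as about the same. And the third: in electronic energy in the gas phase, the change from B3LYP-D3(BJ)/def2-SVP to PBE0-D3(BJ)/def2-SVP//B3LYP-D3(BJ)/def2-SVP moves the barrier, counted from the separated molecules, by 0.7 kcal/mol, which counts as about the same.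

Solvent comes last. I take one solvent through two continuum models. Going from the gas phase to a conductor-like polarizable continuum model of acetonitrile at B3LYP-D3(BJ)/def2-SVP, in electronic energy, raises the barrier, counted from the separated molecules, by 2.4 kcal/mol, and going from the gas phase to the SMD (solvation model based on density) continuum model of acetonitrile at B3LYP-D3(BJ)/def2-SVP, in electronic energy, raises the barrier, counted from the separated molecules, by 3.0 kcal/mol. I give the other solvent the same treatment. Going from the gas phase to a conductor-like polarizable continuum model of toluene at B3LYP-D3(BJ)/def2-SVP, in electronic energy, raises the barrier, counted from the separated molecules, by 1.3 kcal/mol, and going from the gas phase to the SMD (solvation model based on density) continuum model of toluene at B3LYP-D3(BJ)/def2-SVP, in electronic energy, raises the barrier, counted from the separated molecules, by 2.4 kcal/mol.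

Now I follow the path to its end. It closes on a -79.1 kcal/mol reaction energy in electronic energy between the minima at the two ends of the path at ωB97M-V/def2-TZVP//B3LYP-D3(BJ)/def2-SVP in the gas phase. I also record a -70.8 kcal/mol reaction energy in electronic energy between the minima at the two ends of the path at B3LYP-D3(BJ)/def2-SVP in the gas phase. I then take a -84.4 kcal/mol reaction energy in electronic energy between the separate, relaxed molecules of the two sides at ωB97M-V/def2-TZVP//B3LYP-D3(BJ)/def2-SVP in the gas phase. The blind forecast of -70.0 kcal/mol for the reaction energy in electronic energy between the separate, relaxed molecules of the two sides at ωB97M-V/def2-TZVP//B3LYP-D3(BJ)/def2-SVP in the gas phase was 14.4 kcal/mol too high.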